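How high is the climb to open this four-membered ring? The step to think through is `CC(C)(C)O[C:5]1=[CH:8][O:9][C@H:1]1C>>CC(C)(C)O/[C:5](=[CH:1]\C)[CH:8]=[O:9]`. The step drawn here, read from left to right, is a four-electron ring opening of a 2H-oxete.

Start with the structures. The reactant `C[C@@H:1]1[O:9][CH:8]=[C:5]1OC(C)(C)C` has a ring of four atoms: C1, O9, C8 and C5. C1 carries a methyl group and one hydrogen, C5 carries the tert-butoxy group, and C8 carries one hydrogen. The ring's double bond joins C5 and C8. The product `C/[CH:1]=[C:5](/[CH:8]=[O:9])OC(C)(C)C` is an open chain with a carbonyl group at C8. To get there, O9-C1 breaks, O9-C8 rises to a double bond, C5-C1 rises to a double bond, and C8-C5 drops to a single bond.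

That leaves several things to establish. How long is the breaking bond at the transition state? How far have the four changing bonds come there? Does charge collect on the two atoms that part?

Take the length. The calculation has O9-C1 measuring 1.47 Å at the reactant end of the path and O9-C1 measuring 1.97 Å at the transition state.

For the changes in bonding, a definition comes in: by bond order is meant the Wiberg bond order in the IAO basis, by charge the IAO charge, at B3LYP-D3(BJ)/def2-SVP. The breaking bond shows a bond order of 0.54 for O9-C1 at the transition state, and O9-C1 has covered 44% of the way to its product bond order. The other three ring bonds show a bond order of 1.33 for O9-C8, a bond order of 1.18 for C5-C1 and a bond order of 1.49 for C8-C5.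

Where does this point lie between the two ends? The saddle point is central, and the path has a single stage.

Now the charge question. The oxygen end shows -0.40 e on O9 at the reactant end of the path and -0.43 e on O9 at the transition state. The carbon end shows 0.11 e on C1 at the reactant end of the path and 0.07 e on C1 at the transition state.

What remains is the height, and how firmly it can be stated. The level is ωB97M-V/def2-TZVP//B3LYP-D3(BJ)/def2-SVP in the gas phase and the energies are given in electronic energy, unless something else is named; a barrier is counted from the reactant at its lowest located minimum. Across the methods tried, keeping the structures of the saddle point and of the minima on both sides as B3LYP-D3(BJ)/def2-SVP gave them, the barrier in electronic energy above the reactant at its lowest located minimum in the gas phase is 24.2 kcal/mol at B3LYP-D3(BJ)/def2-SVP, 24.6 kcal/mol at B3LYP/6-31G(d), 29.8 kcal/mol at M06-2X/6-311+G(d,p), 29.0 kcal/mol at ωB97X-D/def2-SVP and 27.6 kcal/mol at ωB97M-V/def2-TZVP.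

Does a continuum solvent change the picture? Taking one such model, going from the gas phase to a conductor-like polarizable continuum model of acetonitrile at B3LYP-D3(BJ)/def2-SVP, in electronic energy, lowers the barrier, counted from the reactant at its lowest located minimum, by 1.1 kcal/mol.

And where does the step end? Its two sides are separated by a -26.7 kcal/mol reaction energy in electronic energy between the separate, relaxed molecules of the two sides at ωB97M-V/def2-TZVP//B3LYP-D3(BJ)/def2-SVP in the gas phase.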